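`O=c1o[cH:8][cH:4][cH:2][c:6]1C(F)(F)F.c1csc([C:3]#[CH:7])c1>>O=C1O[C@H:8]2[CH:4]=[CH:2][C@:6]1(C(F)(F)F)[C:3](c1cccs1)=[CH:7]2`

`O=c1o[cH:8][cH:4][cH:2][c:6]1Cl.c1csc([C:3]#[CH:7])c1>>O=C1O[C@@H:8]2[CH:4]=[CH:2][C@@:6]1(Cl)[C:3](c1cccs1)=[CH:7]2`

As drawn, from left to right, either reaction is a Diels-Alder reaction of a 2-pyrone with an alkyne.

Same in both: the alkyne and the pyrone skeleton. The alkyne carries a thiophene ring on C3 and a hydrogen on its terminal carbon, C7. The pyrone is a six-membered ring made of the ring oxygen, the carbonyl carbon, C6, C2, C4 and C8. C8 is bonded to the ring oxygen and C6 to the carbonyl carbon. C6-C2 and C4-C8 are drawn double, C2-C4 single.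

Two bonds form, C6-C3 and C8-C7, and no bond breaks outright as drawn. C6-C2 and C4-C8 each drop to a single bond, C2-C4 rises to a double bond, and the triple bond C3-C7 ends up as a double bond.

The one change is the group on C6: a trifluoromethyl group in the trifluoromethyl member, a chlorine atom in the chloro member. In both, this group stands directly on a reacting atom, the one that gains the new bond C6-C3, and C6 also carries the carbonyl carbon.

Each product is a bridged bicycle with C6 and C8 as bridgeheads. Three two-atom bridges link them: the carbonyl carbon with the ring oxygen, C2 with C4, and C3 with C7. The varied group stays on C6, and the thiophene ring stays on C3, right beside it.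

One set of geometries, from B3LYP-D3(BJ)/def2-SVP, serves both kinds of energy, and the harmonic frequencies come from there too; all barriers here come from one level, B3LYP-D3(BJ)/def2-SVP, in the gas phase; no lower barrier is named where the two lie within 1.0 kcal/mol; the zero of both barriers is the separated molecules; the zero-point-corrected energy is the electronic energy plus the zero-point energy of the harmonic vibrations.

In electronic energy one finds a barrier of 14.1 kcal/mol for the trifluoromethyl member and of 12.2 kcal/mol for the chloro member; the chloro member's is the lower by 1.9 kcal/mol.

The trifluoromethyl member comes to a barrier of 14.6 kcal/mol in the zero-point-corrected energy, the chloro member to one of 12.7 kcal/mol: the two lie 1.9 kcal/mol apart, and the chloro member has the lower barrier.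

With the change of the kind of energy the trifluoromethyl member's barrier moves by +0.5 kcal/mol and the chloro member's by +0.5 kcal/mol; the gap, the chloro member's barrier less the trifluoromethyl member's, stays at -1.9 kcal/mol: no move, to the tenth.

With 533 pairs of 315 reactions of this class counted, 0.7 kcal/mol is the median size of a barrier's move and 0.2 kcal/mol that of a gap's; eight of ten gaps move by 0.3 kcal/mol or less; among the 344 pairs with a called gap in electronic energy the order is the same in the zero-point-corrected energy for 336, the other way round for none and too close to call for 8; this pair is one of those counted.

Where a further pair of the class comes in, the gap in electronic energy stands for the gap in the zero-point-corrected energy, give or take 0.3 kcal/mol in eight cases of ten; the barriers themselves move at least twice as far: 0.7 kcal/mol in the median against 0.2 kcal/mol; none of these numbers says how accurate the harmonic treatment is.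

With 0.0 kcal/mol, the move of this pair's gap lies within the 0.3 kcal/mol that eight of ten keep; the chloro member has the lower barrier in electronic energy and in the zero-point-corrected energy alike: the order holds.

How often such an estimate holds was counted on some computed cases of the class; for further cases it may hold less often.

Outside that comparison, on the same geometries, the more reliable ωB97M-V/def2-TZVP gives electronic barriers of 24.0 kcal/mol for the trifluoromethyl member and 20.8 kcal/mol for the chloro member.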